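`CC(=O)/[CH:3]=[N+:4](\C)[CH2-:5].C[CH:6]=[CH2:8]>>CC(=O)[C@H:3]1[N:4](C)[CH2:5][CH2:8][C@H:6]1C`

`C/[N+:4]([CH2-:5])=[CH:3]\[C:2](C)=O.N#CC[CH:6]=[CH2:8]>>C[N:4]1[CH2:5][CH2:8][C@H:6](CC#N)[C@@H:3]1[C:2](C)=O`

Each of the two reactions drawn here, read from left to right, is a 1,3-dipolar cycloaddition of an azomethine ylide to an alkene.

One change between the two drawings: the group on C6 of the alkene, a methyl group in the methyl member and a cyanomethyl group in the cyanomethyl member. C6 gains a bond in the reaction, so the changed group sits directly on a reacting atom; in the cyanomethyl group, a methylene stands between C6 and the cyano group. The alkene is propene in the methyl member and allyl cyanide in the cyanomethyl member. C8, its other alkene carbon, is a terminal methylene, double-bonded to C6. The ylide is identical in both: the chain C3, N4, C5, with a formal plus on N4 and a formal minus on C5. C3 carries one hydrogen and an acetyl group and is double-bonded to N4, N4 carries a methyl group, and C5 is a methylene end.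

Two bonds form in both members: C3-C6 and C5-C8. C3-N4 and C6-C8 each drop to a single bond. No bond breaks as drawn and no atom leaves, so ylide and alkene end up as one molecule. Each product is an uncharged pyrrolidine, a saturated five-membered ring with one nitrogen. The ring nitrogen keeps its methyl group. The ring carbon beside it holds the acetyl group, the next ring carbon holds the methyl or cyanomethyl group, and the other two ring carbons are methylenes.

No lower barrier is named where the two lie within 1.0 kcal/mol; either member's barrier starts from the separated molecules; electronic energy and the gas phase apply to every barrier here; one set of geometries, from B3LYP-D3(BJ)/def2-SVP, serves both levels. The members are compared by their endo transition states, and the exo ones are left out.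

At M06-2X/def2-TZVP the barrier is 5.5 kcal/mol for the methyl member and 3.7 kcal/mol for the cyanomethyl member: the cyanomethyl member has the lower barrier, by 1.8 kcal/mol.

The methyl member's barrier stands at 5.5 kcal/mol and the cyanomethyl member's at 3.1 kcal/mol at ωB97M-V/def2-TZVP; the cyanomethyl member's is the lower by 2.4 kcal/mol.

Set against M06-2X/def2-TZVP, ωB97M-V/def2-TZVP moves the methyl member's barrier by 0.0 kcal/mol and the cyanomethyl member's by -0.6 kcal/mol; the gap between the two, counted as the cyanomethyl member's barrier less the methyl member's, changes from -1.8 kcal/mol to -2.4 kcal/mol, by 0.6 kcal/mol.

Across 128 counted pairs of 141 reactions in this class, 0.2 kcal/mol is the median size of a barrier's move and 0.2 kcal/mol that of a gap's; eight of ten gaps move by 0.4 kcal/mol or less; counted over the 89 pairs whose gap is called at M06-2X/def2-TZVP: the same order at ωB97M-V/def2-TZVP in 85, the other order in none, too close to call in 4; this pair is one of those counted.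

Turning to a further pair of the class, the gap at ωB97M-V/def2-TZVP is usually found within 0.4 kcal/mol of the gap at M06-2X/def2-TZVP; a single barrier moves no further here than a gap: 0.2 kcal/mol in the median against 0.2 kcal/mol; what is counted is what the change of level does to a pair's gap, not the error of either level.

For this pair the gap's move is 0.6 kcal/mol: beyond the 0.4 kcal/mol that covers eight cases of ten; and the order stands: the lower barrier is the cyanomethyl member's at M06-2X/def2-TZVP and at ωB97M-V/def2-TZVP.

How often such an estimate holds was counted on some computed cases of the class; for further cases it may hold less often.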